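Exam question: for the step `c1coc([C:9]([C:5]2=[C:7]([CH3:4])CCCC2)=[O:6])c1>>c1coc(/[C:9](=[C:5]2\CCCC[C:7]2=[CH2:4])[OH:6])c1`, follow the reaction along its path and say where the transition state lies and how high the barrier is.

The bond H4-O6 has to be made and the bond H4-C4 has to be broken. One bond forms, one bond breaks, and no carbon-carbon bond is made or lost. The reactant `[CH3:4][C:7]1=[C:5]([C:9](=[O:6])c2ccco2)CCCC1` contains a six-membered carbon ring and a furan ring. Inside the carbon ring, C5 and C7 are joined by a double bond. C7 carries the methyl carbon C4, and H4 is one of the hydrogens of that methyl group. C5 carries the carbonyl carbon C9, which is double-bonded to O6 and attached to the furan ring. The atoms C4, C7, C5, C9 and O6 form a connected chain, and H4 has to pass from one end of this chain to the other. In the product `[CH2:4]=[C:7]1CCCC/[C:5]1=[C:9](/[OH:6])c1ccco1`, the former H4 sits on O6, C4 is a methylene end on C7, and C9 is joined to C5 by a double bond. Drawn that way, C4-C7 rises to a double bond, C5-C9 rises to a double bond, C7-C5 drops to a single bond and C9-O6 drops to a single bond. The step drawn here, read from left to right, is a [1,5] sigmatropic shift of hydrogen from a methyl group, cis to the carbonyl group, to the oxygen of an enone or enal, giving a dienol.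

For the energies along the path, unless the sentence names something else, read every energy as electronic energy at B3LYP-D3(BJ)/def2-SVP in the gas phase and every barrier as measured from the minimum at the reactant end of the path. By bond order is meant the Wiberg bond order in the IAO basis. Take H4 and its two partners, O6 and C4: the point at 5% of the stretch of the path in which the bonds change has an electronic energy at B3LYP-D3(BJ)/def2-SVP in the gas phase of 8.6 kcal/mol above the minimum at the reactant end of the path, with 1.81 Å for H4-O6 (bond order 0.05), 1.10 Å for H4-C4 (0.88).

Where does the transition state lie? The transition state is reached at 45% of the stretch of the path in which the bonds change. What do the distances around H4 look like there? The point at 45% of the stretch of the path in which the bonds change has an electronic energy at B3LYP-D3(BJ)/def2-SVP in the gas phase of 27.2 kcal/mol above the minimum at the reactant end of the path, with 1.22 Å for H4-O6 (bond order 0.43), 1.39 Å for H4-C4 (0.42). How high is the barrier? The climb comes out as a 27.2 kcal/mol barrier above the minimum at the reactant end of the path, in electronic energy at B3LYP-D3(BJ)/def2-SVP in the gas phase. Beside it stands a 31.7 kcal/mol barrier above the minimum at the reactant end of the path, in electronic energy at ωB97M-V/def2-TZVP//B3LYP-D3(BJ)/def2-SVP in the gas phase. How far have the bond changes come at the transition state? Judged by how far the bond changes have come at the transition state, 55% on average (under 40% early, over 60% late), the transition state is central; the per cent of the stretch says where it lies on the way, which is another measure. Along the path the bonds change in one stage.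

Now look again at H4, O6 and C4: the point at 94% of the stretch of the path in which the bonds change has an electronic energy at B3LYP-D3(BJ)/def2-SVP in the gas phase of 17.7 kcal/mol above the minimum at the reactant end of the path, with 0.98 Å for H4-O6 (bond order 0.76), 1.84 Å for H4-C4 (0.08). The point at 94% of that stretch is not the path's end: its energy stands 3.6 kcal/mol above the minimum at the product end of the path. The calculation gives a 14.1 kcal/mol reaction energy between the minima at the two ends of the path, in electronic energy at B3LYP-D3(BJ)/def2-SVP in the gas phase.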